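`C/[CH:8]=[CH:1]/[CH:7]=[CH2:4].Brc1ccc(C[CH:2]=[O:9])cc1`

What happens to this reaction when a methyl group is put on one end of the diene?

The single change sits on C8, a terminal carbon of the diene: one of its hydrogens is replaced by a methyl group. Draw the methyl member with its labels: `C/[CH:8]=[CH:1]/[CH:7]=[CH2:4].Brc1ccc(C[CH:2]=[O:9])cc1>>C[C@@H:8]1[CH:1]=[CH:7][CH2:4][C@@H:2](Cc2ccc(Br)cc2)[O:9]1`. The hydrogen member starts from the diene `C=CC=C` and meets the same aldehyde, `O=CCc1ccc(Br)cc1`.

Read along the diene and the atoms run C8, C1, C7, C4. The aldehyde carbon is C2 and its oxygen is O9. Two bonds form, C4-C2 and C8-O9, and they close a six-membered ring of C8, C1, C7, C4, C2 and O9. C4-C7 drops to a single bond, C1-C8 drops to a single bond, C2-O9 drops to a single bond, and C7-C1 rises to a double bond. The methyl group stands on an atom that gains a bond, and that bond is C8-O9.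

What, then, is open? Does the barrier change, and in which direction? What happens at C8 and at the two new bonds? Where does the step end?

Start with the barrier. Here the level is ωB97M-V/def2-TZVP//B3LYP-D3(BJ)/def2-SVP in the gas phase, energies are told in electronic energy and a barrier is measured from the separated molecules, save where something else is named. In the calculation, going from the hydrogen member to the methyl member lowers the barrier in electronic energy above the separated molecules at ωB97M-V/def2-TZVP//B3LYP-D3(BJ)/def2-SVP in the gas phase by 3.6 kcal/mol, from 24.4 kcal/mol to 20.8 kcal/mol.

Now look at the transition state of each member. By bond order is meant the Wiberg bond order in the IAO basis, by charge the IAO charge, at B3LYP-D3(BJ)/def2-SVP. Take C8-O9, the bond made by the carbon that carries the new group, and then C4-C2 at the opposite terminus of the diene: how far has each come, and what charge sits on the atoms of the new carbon-carbon bond? The two members are about the same in the share of its change in bond order that C4-C2 has made, the share of its change in bond order that C8-O9 has made, the charge on C4 and the charge on C2, all at the transition state.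

That leaves C8 itself. The charge on C8 at the transition state of the methyl member, 0.04 e, is more positive than that at the transition state of the hydrogen member, -0.12 e. For the atom across from C8 in the new bond, the methyl member shows -0.47 e on O9 at the transition state of the methyl member, and the hydrogen member shows -0.45 e on O9 at the transition state of the hydrogen member.

Where along the path does each saddle point stand? The transition state is central in both members.

And where does the step end? The reaction energy in electronic energy between the separate, relaxed molecules of the two sides at ωB97M-V/def2-TZVP//B3LYP-D3(BJ)/def2-SVP in the gas phase for the hydrogen member, -28.8 kcal/mol, and that for the methyl member, -29.5 kcal/mol, are about the same.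

One last look goes back to the barrier. The barrier in electronic energy above the separated molecules at B3LYP-D3(BJ)/def2-SVP in the gas phase for the methyl member, 15.2 kcal/mol, is lower than that for the hydrogen member, 18.5 kcal/mol.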